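How does the sulfur compound in this reaction join the alkyne, and how high is the barrier?

Take the groups on the reacting atoms one at a time. On the left stands `C[C:4](C)=[S+:6][O-:1]`: C4 carries two methyl groups and a double bond to S6, and S6 carries O1, with a formal plus on sulfur and a formal minus on oxygen. Its partner is `C[C:8]#[C:7]c1ccc([N+](=O)[O-])cc1`, an alkyne: C8 carries a methyl group, and C7 carries a benzene ring with a nitro group para to the alkyne.

Now look at what each partner offers. The chain C4, S6, O1 has a carbon at one end and an oxygen at the other, with sulfur in the middle. The triple bond offers two carbons, and they differ: one bears the methyl group, the other the aryl group. Two pairings of these ends can be drawn.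

The product on the right is `C[C:4]1(C)[S:6][O:1][C:7](c2ccc([N+](=O)[O-])cc2)=[C:8]1C`, and it shows which pairing this step takes: C4 is bonded to C8, the carbon with the methyl group, and O1 is bonded to C7, the carbon with the aryl group. Let us walk round its ring: C4, S6, O1, C7, C8 and back to C4, five atoms, with sulfur and oxygen side by side. C4 keeps its two methyl groups. C7 and C8 are joined by a double bond in the ring, and each keeps its own substituent. S6 and O1 carry no formal charge in the product.

So what has to happen? C4-C8 forms and O1-C7 forms, both in the same step. C4-S6 drops to a single bond, and C8-C7 drops to a double bond. At the transition state the reacting atoms form a ring of five atoms. How high is the pass to that arrangement, and how far does its height differ from one surrounding to another?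

Each number in a solvent rests on single points at the gas-phase geometries, in electronic energy at B3LYP-D3(BJ)/def2-SVP, and is set against the gas phase; the barrier is counted from the complex of the two partners; up to 0.5 kcal/mol counts as about the same. For this ring closure the calculation finds a barrier of 23.8 kcal/mol in the gas phase. In acetonitrile the conductor-like model raises the barrier by 1.1 kcal/mol and SMD raises it by 1.1 kcal/mol. In toluene the conductor-like model raises the barrier by 0.5 kcal/mol and SMD raises it by 0.8 kcal/mol: the first counts as about the same as in the gas phase. Of the two solvents in the conductor-like model, acetonitrile gives the higher barrier, by 0.6 kcal/mol. The charges are IAO charges. The labelled atoms are C4, S6 and O1 of the sulfur compound and C7 and C8 of the alkyne: C4-C8 and O1-C7 form, C4-S6 drops to a single bond, C8-C7 drops to a double bond, and S6-O1 is drawn single on both sides. The labelled atoms bear 0.39 e less charge, whatever its sign, at the transition state than at the reactant end of the path. Of every 100 steps computed alike whose labelled atoms bear over 0.10 e less charge, signs aside, at the transition state, acetonitrile in the conductor-like model lowers the barrier in 31, leaves it about the same in 35 and raises it in 34: this step is one of the 34 with the higher barrier; in SMD acetonitrile raises this step's barrier.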